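Read off the structures of `CO[C:6]([CH:4]=[CH2:7])=[CH2:9].c1cc(C[CH:5]=[O:3])ccn1>>CO[C:6]1=[CH:4][CH2:7][C@@H:5](Cc2ccncc2)[O:3][CH2:9]1`, a methoxy group sits on C6, a carbon that also holds the methylene end C9 and the vinyl group made of C4 and C7. The aldehyde carbon C5, double-bonded to O3, carries a methylene link to a pyridine ring.

As drawn, from left to right, this step is a hetero-Diels-Alder reaction of a diene with a heterodienophile.

C7-C5 forms and C9-O3 forms. C5-O3 drops to a single bond, as do C4-C7 and C6-C9, while C4-C6 rises to a double bond. The transition state is exo, with the reacting atoms in a ring of six.

The forecaster reasoned that a carbonyl group lacking a Lewis acid was a poor partner for a diene, so the barrier should exceed that of an alkene partner with this diene. The forecaster argued that two pi bonds would become two sigma bonds. It expected the gain to stay under that of an all-carbon case because the carbon-oxygen pi bond was strong. The reaction energy should still be negative.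

For the energies, here the level is ωB97M-V/def2-TZVP//B3LYP-D3(BJ)/def2-SVP in the gas phase, energies are told in electronic energy and a barrier is measured from the separated molecules, save where something else is named. The calculation gives a 29.0 kcal/mol barrier above the separated molecules, in electronic energy at ωB97M-V/def2-TZVP//B3LYP-D3(BJ)/def2-SVP in the gas phase. Concerning the height of this saddle point, the blind forecast of 24.0 kcal/mol for the barrier in electronic energy above the separated molecules at ωB97M-V/def2-TZVP//B3LYP-D3(BJ)/def2-SVP in the gas phase was 5.0 kcal/mol too low.

The same saddle point can be quoted in other kinds of energy. Zero-point energy comes next, with a 31.0 kcal/mol barrier above the separated molecules, in electronic energy with zero-point energy at ωB97M-V/def2-TZVP//B3LYP-D3(BJ)/def2-SVP in the gas phase. The enthalpy counterpart is a 30.1 kcal/mol barrier above the separated molecules, in enthalpy at ωB97M-V/def2-TZVP//B3LYP-D3(BJ)/def2-SVP in the gas phase. Thermal and entropic terms then lead to a 44.6 kcal/mol barrier above the separated molecules, in free energy (harmonic, 1 atm) at ωB97M-V/def2-TZVP//B3LYP-D3(BJ)/def2-SVP in the gas phase.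

The treatment of low modes after Grimme places the entropy of each vibration between that of a harmonic oscillator and that of a free rotor, closer to the rotor the softer the vibration, while zero-point energy and enthalpy stay harmonic. That treatment brings a 45.4 kcal/mol barrier above the separated molecules, in free energy (low modes after Grimme, 1 atm) at ωB97M-V/def2-TZVP//B3LYP-D3(BJ)/def2-SVP in the gas phase. The change of standard state appears in a 42.7 kcal/mol barrier above the separated molecules, in free energy (harmonic, 1 M) at ωB97M-V/def2-TZVP//B3LYP-D3(BJ)/def2-SVP in the gas phase. Its partner under the Grimme treatment is a 43.5 kcal/mol barrier above the separated molecules, in free energy (low modes after Grimme, 1 M) at ωB97M-V/def2-TZVP//B3LYP-D3(BJ)/def2-SVP in the gas phase.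

Turning to the level of theory, level after level on the same structures (the saddle point and the minima on both sides, from B3LYP-D3(BJ)/def2-SVP), the barrier in electronic energy above the separated molecules in the gas phase reads 22.5 kcal/mol at B3LYP-D3(BJ)/def2-SVP, 26.3 kcal/mol at B3LYP-D3(BJ)/def2-TZVP, 24.9 kcal/mol at M06-2X/6-31G(d), 29.3 kcal/mol at ωB97X-D/def2-TZVP and 29.0 kcal/mol at ωB97M-V/def2-TZVP. Against the geometry's own level, in electronic energy in the gas phase, the change from B3LYP-D3(BJ)/def2-SVP to B3LYP-D3(BJ)/def2-TZVP//B3LYP-D3(BJ)/def2-SVP raises the barrier, counted from the separated molecules, by 3.8 kcal/mol. Likewise, in electronic energy in the gas phase, the change from B3LYP-D3(BJ)/def2-SVP to M06-2X/6-31G(d)//B3LYP-D3(BJ)/def2-SVP raises the barrier, counted from the separated molecules, by 2.4 kcal/mol. For the remaining pair, in electronic energy in the gas phase, the change from B3LYP-D3(BJ)/def2-SVP to ωB97X-D/def2-TZVP//B3LYP-D3(BJ)/def2-SVP raises the barrier, counted from the separated molecules, by 6.8 kcal/mol.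

The step yields a reaction energy that comes to -17.6 kcal/mol between the minima at the two ends of the path, in electronic energy at B3LYP-D3(BJ)/def2-SVP in the gas phase. It also shows a reaction energy that comes to -20.1 kcal/mol between the minima at the two ends of the path, in electronic energy at ωB97M-V/def2-TZVP//B3LYP-D3(BJ)/def2-SVP in the gas phase. The two sides stand at a reaction energy that comes to -29.0 kcal/mol between the separate, relaxed molecules of the two sides, in electronic energy at ωB97M-V/def2-TZVP//B3LYP-D3(BJ)/def2-SVP in the gas phase. On the energy of the whole step, the blind forecast of -17.0 kcal/mol for the reaction energy in electronic energy between the separate, relaxed molecules of the two sides at ωB97M-V/def2-TZVP//B3LYP-D3(BJ)/def2-SVP in the gas phase was 12.0 kcal/mol too high.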